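A: The forecaster could see the structures, the bonds that change, the level and the medium. It could see no number of the calculation. The step as drawn is `CO/[C:2](C)=[N:5]\[CH:8](C)[CH2:7][NH2:4]>>CO[CH:2](C)/[N:5]=[CH:8]/C.[NH:4]=[CH2:7]`.

B: What can be read off that drawing?

A: C2 carries a methoxy group and a methyl group, and it is doubly bonded to N5. N5 is bonded to C8, which bears a methyl group and is joined to C7. C7 is joined to N4, and N4 holds H4. C2-H4 forms, N4-H4 breaks and C8-C7 breaks. C7-N4 rises to a double bond, C8-N5 rises to a double bond, and C2-N5 drops to a single bond. The two products are `C/[CH:8]=[N:5]/[CH:2](C)OC` and `[CH2:7]=[NH:4]`. The atoms H4, N4, C7, C8, N5 and C2 make up a ring of six atoms at the transition state.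

B: What did the forecaster make of the barrier?

A: The forecaster reasoned that the methoxy group would make C2 less eager to accept a hydrogen. It thought this would raise the barrier somewhat compared with a plain imine carbon. It also argued that the amine lone pair and the polar partners would soften the transition state. The barrier should therefore stay under that of an all-carbon analogue.

B: And the geometry?

A: The forecaster pictured the breaking C8-C7 bond stretched well beyond a normal single bond. It expected N4-H4 to be clearly lengthened, with H4 partway toward C2. It reasoned that the coupled motions would put the transition state roughly midway between reactant and products.

B: Now the calculation. How high is the climb?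

A: To begin with, energies are given in electronic energy at ωB97M-V/def2-TZVP//B3LYP-D3(BJ)/def2-SVP in the gas phase, unless something else is named, and a barrier is counted from the minimum at the reactant end of the path. For the whole step the calculation has a reaction energy in electronic energy between the minima at the two ends of the path at ωB97M-V/def2-TZVP//B3LYP-D3(BJ)/def2-SVP in the gas phase that comes to 26.9 kcal/mol. It puts the step at a 61.2 kcal/mol barrier in electronic energy above the minimum at the reactant end of the path at ωB97M-V/def2-TZVP//B3LYP-D3(BJ)/def2-SVP in the gas phase. The blind forecast of 42.0 kcal/mol for the barrier in electronic energy above the minimum at the reactant end of the path at ωB97M-V/def2-TZVP//B3LYP-D3(BJ)/def2-SVP in the gas phase lies 19.2 kcal/mol under the calculated value.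

B: What about the hydrogen on N4?

A: The computed path runs from N4-H4 at 1.02 Å at the reactant end of the path to N4-H4 at 1.28 Å at the transition state. The forecast of 1.32 Å for N4-H4 is 0.04 Å longer than the calculated value and counts as a hit.

B: And the carbon-carbon bond?

A: The optimised structures have C8-C7 at 1.55 Å at the reactant end of the path and then C8-C7 at 2.31 Å at the transition state. The forecast of 2.05 Å for C8-C7 is 0.26 Å shorter than the calculated value.

B: Where does the hydrogen stand on the C2 side?

A: The transition state has C2-H4 at 1.38 Å, and the path ends with C2-H4 at 1.11 Å at the product end of the path. The saddle point carries a single imaginary frequency of 1359i cm-1. Of the stretching of the three forming and breaking bonds in the imaginary mode, C2-H4 makes up 50%, and of the stretching of the three forming and breaking bonds in the imaginary mode, N4-H4 makes up 49%.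

B: Does C8-C7 take part in that mode?

A: Of the stretching of the three forming and breaking bonds in the imaginary mode, C8-C7 makes up 1%.

B: How do the atoms on the moving hydrogen's path look in charge?

A: For this, the bond orders are of Wiberg's kind, in the IAO basis and the charges are IAO charges, at B3LYP-D3(BJ)/def2-SVP. The calculation starts from N4 with a charge of -0.54 e at the reactant end of the path and H4 with a charge of 0.23 e. At the saddle point it has N4 with a charge of -0.42 e at the transition state and H4 with a charge of 0.18 e.

B: How far have the bonds come?

A: The saddle point has a bond order of 0.41 for C2-H4, a bond order of 0.48 for N4-H4 and a bond order of 0.32 for C8-C7. The other three ring bonds carry a bond order of 1.52 for C7-N4, a bond order of 1.54 for C8-N5 and a bond order of 1.30 for C2-N5. C2-H4 stands at 45% of its change in bond order, and N4-H4 stands at 49% of its change in bond order. N4-H4 and C2-H4 are about equally far along at the transition state. C8-C7 stands at 67% of its change in bond order at the transition state, and at the transition state, C8-C7 is further along than C2-H4. The three forming and breaking bonds have made 54% of their change in bond order on average at the transition state.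

B: And the look of the transition state as a whole?

A: Along the path the bonds change in one stage. The blind forecast that the transition state would be central holds: the transition state is central.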